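In the ring of `C[c:6]1c(=O)o[cH:4][cH:2][cH:3]1`, C6 carries a methyl group and is bonded to the carbonyl carbon of the lactone, whereas C4 carries a hydrogen and is bonded to the ring oxygen; C3 and C2 link C6 to C4. In `CO[C:1]#[C:9]C`, C1 carries the methoxy group and C9 carries a methyl group, and a triple bond joins the two. The step as drawn is `C[c:6]1c(=O)o[cH:4][cH:2][cH:3]1.CO[C:1]#[C:9]C>>CO[C:1]1=[C:9](C)[C@@H:4]2OC(=O)[C@@:6]1(C)[CH:3]=[CH:2]2`. The step drawn here, read from left to right, is a Diels-Alder reaction of a 2-pyrone with an alkyne. As drawn, C6-C1 and C4-C9 form, C6-C3 and C2-C4 drop to single bonds, and C3-C2 rises to a double bond. C1 and C9, joined by a triple bond in the alkyne, are joined by a double bond in the drawn product.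

From the structures one would expect the ring to be electron-poor through its lactone carbonyl and the alkyne to be electron-rich through its methoxy group. The electron-rich partner should donate into the electron-poor ring. The forecaster reasoned that the methoxy group would make C9 the nucleophilic end of the alkyne. It reasoned that C4, beside the ring oxygen, would be the most electron-poor end of the diene. Contact should then start between C9 and C4, so C4-C9 was expected to run ahead of C6-C1. The forecaster expected this pairing to keep the barrier down. The forecaster expected the two bonds to close in a single passage through one transition state. That transition state should lie midway between the complex and the product.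

Unless something else is named, an energy here is an electronic energy at B3LYP-D3(BJ)/def2-SVP in the gas phase, and a barrier is counted from the complex of the two partners. The bond orders are of Wiberg's kind, in the IAO basis. For the pair C4-C9 and C6-C1, the calculation finds that at 25% of the stretch of the path in which the bonds change the electronic energy at B3LYP-D3(BJ)/def2-SVP in the gas phase is 25.8 kcal/mol above the complex of the two partners, with C6-C1 at 2.62 Å (bond order 0.13), C4-C9 at 2.16 Å (0.29). Where does the transition state lie? The transition state comes at 33% of the stretch of the path in which the bonds change. The blind forecast that the transition state would be central does not hold: the two forming bonds have made 33% of their change in bond order at the transition state, on average: by that measure (under 40% early, over 60% late) it is early; where it lies on the way, in per cent of the stretch, is another measure.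

How high is the barrier? The calculation reports a barrier in electronic energy above the complex of the two partners at ωB97M-V/def2-TZVP//B3LYP-D3(BJ)/def2-SVP in the gas phase that comes to 29.7 kcal/mol. The path itself has a barrier in electronic energy above the complex of the two partners at B3LYP-D3(BJ)/def2-SVP in the gas phase that comes to 27.1 kcal/mol. The blind forecast of 22.0 kcal/mol for the barrier in electronic energy above the complex of the two partners at B3LYP-D3(BJ)/def2-SVP in the gas phase came out 5.1 kcal/mol too low.

Do C4-C9 and C6-C1 change together or one after the other? The blind forecast that C4-C9 would change before C6-C1 along the path holds: along the path C4-C9 changes before C6-C1. C4-C9 is half changed at 36% of the stretch of the path in which the bonds change, and C6-C1 is half changed at 60% of that stretch. As for the shape of the path, the blind forecast that the path would run in one stage holds: along the path the bonds change in one stage.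

Then C6-C1 comes into focus: at 76% of the stretch of the path in which the bonds change the electronic energy at B3LYP-D3(BJ)/def2-SVP in the gas phase is 0.7 kcal/mol above the complex of the two partners, with C6-C1 at 2.01 Å (bond order 0.64), C4-C9 at 1.56 Å (0.93). At 76% of that stretch the path is not yet at its end: the energy there lies 31.5 kcal/mol above the minimum at the product end of the path. The step has a reaction energy of -30.8 kcal/mol in electronic energy between the minima at the two ends of the path at B3LYP-D3(BJ)/def2-SVP in the gas phase.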